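In `[H]/N=[CH:3]\[C:6](=[CH:7]\OC)[NH2:1]>>[H]/N=[CH:3]\[CH:7](OC)[C-:6]=[NH2+:1]` the bond to be made is C7-C3 and the bond to be broken is C6-C3. Steps of two public data sets, computed anew, with the same pattern of forming, breaking and order-changing bonds between the same elements make up its class.

What is the reactant? It is an open chain with one branching carbon, C6. This atom carries the amino group with N1, a double bond to C7 and a single bond to C3. C7 carries one hydrogen and, through oxygen, a methoxy group. C3 carries one hydrogen and a double bond to an unlabelled imine nitrogen, which bears one hydrogen of its own.

What happens to the bonds around C6? C6-C3 breaks and C7-C3 forms, which passes the imine carbon C3 from C6 to the neighbouring carbon C7. C6-C7 drops to a single bond. C6-N1 rises to a double bond. The imine unit appears unchanged on both sides of the reaction, with its carbon-nitrogen double bond and the hydrogen on C3, and the methoxy group remains on C7.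

What do the reacting atoms form at the saddle point? Three of the four labelled atoms, C3, C6 and C7, form a ring there, and C6-N1, a bond that changes, lies outside it.

What is new in the product? C7 now bears four single bonds: to its hydrogen, the methoxy oxygen, C3 and C6. C6 now has two neighbours, C7 and N1, and carries a formal negative charge. N1 keeps its two hydrogens and carries a formal positive charge.

On geometries from B3LYP-D3(BJ)/def2-SVP throughout: electronic energies in the gas phase, with barriers from the minimum at the reactant end of the path. This step's barrier reads 56.3 kcal/mol at M06-2X/def2-TZVP and 56.3 kcal/mol at ωB97M-V/def2-TZVP, a move by 0.0 kcal/mol. Its class, 116 steps computed alike, has a median of -0.3 kcal/mol for that change, with eight of ten from -1.1 kcal/mol to +0.6 kcal/mol: this step lies inside that span. Between M06-2X/def2-TZVP and ωB97M-V/def2-TZVP the class's median move is small, -0.3 kcal/mol: on a next step of this class computed alike it is the allowance that counts: 0.9 kcal/mol around the barrier at M06-2X/def2-TZVP with the median added, as in eight of ten or more of these steps. For this step too the sum came within the allowance: 56.0 kcal/mol, 0.3 kcal/mol from its barrier at ωB97M-V/def2-TZVP; with nothing added the two barriers lie 0.0 kcal/mol apart; this step is itself among the 116 steps counted.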